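In `C[C:1](c1ccccc1)=[N+:7]=[N-:9].[CH:4]#[CH:2]>>C[C@:1]1(c2ccccc2)[N:7]=[N:9][CH:2]=[CH:4]1`, a methyl group and a phenyl group sit on C1 of the diazo compound, while C2 and C4 of the alkyne each bear one hydrogen and no other group. The step drawn here, read from left to right, is a 1,3-dipolar cycloaddition of a diazo compound to an alkyne. The diazo compound is an open chain of C1, N7 and N9 joined by double bonds, with a formal positive charge on the central N7 and a formal negative charge on the terminal N9, which carries no substituent. The alkyne is acetylene, its two carbons joined by a triple bond. The product side holds one molecule, `C[C@@:1]1(c2ccccc2)[CH:4]=[CH:2][N:9]=[N:7]1`, a ring of five atoms in the order C1, N7, N9, C2, C4, with no formal charges. The new bonds are C1-C4 and N9-C2: each joins one end of the diazo chain to one carbon of the alkyne. No pair of atoms loses its bond outright. C1-N7 drops to a single bond, and C4-C2 drops to a double bond. The ring also holds a double bond between N7 and N9. C1 has three neighbours in the diazo compound and four in the product: the methyl group, the phenyl group, N7 and C4. These four differ, and C1 is a stereocentre, drawn as one enantiomer. Both levels are run on one set of geometries, from B3LYP-D3(BJ)/def2-SVP; the comparison is of electronic energies in the gas phase; reaction energies are differences between the separate, relaxed molecules of the two sides. For this step the calculation gives a reaction energy of -49.6 kcal/mol at B3LYP-D3(BJ)/def2-SVP and of -45.0 kcal/mol at B3LYP-D3(BJ)/def2-TZVP; the shift is +4.6 kcal/mol. Over 479 counted steps of this class, the shift has its median at +5.4 kcal/mol; +4.5 kcal/mol to +7.5 kcal/mol holds eight of ten; among those counted, this step lies inside that span. As to a further step of the class, the reaction energy at B3LYP-D3(BJ)/def2-TZVP is estimated as the one at B3LYP-D3(BJ)/def2-SVP plus 5.4 kcal/mol, with a margin of 2.1 kcal/mol, as far as that span reaches from the median; it is the shift's spread that the margin measures: how near either level comes to the true value is another matter. For this step the rule yields -49.6 kcal/mol plus 5.4 kcal/mol, that is -44.2 kcal/mol; the calculation at B3LYP-D3(BJ)/def2-TZVP has -45.0 kcal/mol; 0.8 kcal/mol apart, inside the margin. With the geometries unchanged, a better level, ωB97M-V/def2-TZVP, gives this step a reaction energy of -53.5 kcal/mol.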